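The propyl member: `CC(=O)/[CH:1]=[N+:2](/C)[O-:4].CCC[CH:9]=[CH2:5]>>CCC[C@@H:9]1[C@H:1](C(C)=O)[N:2](C)[O:4][CH2:5]1`

The acetamido member: `CC(=O)/[CH:1]=[N+:2](/C)[O-:4].CC(=O)N[CH:9]=[CH2:5]>>CC(=O)N[C@@H:9]1[C@H:1](C(C)=O)[N:2](C)[O:4][CH2:5]1`

Taken from left to right as drawn, each of the two reactions is a 1,3-dipolar cycloaddition of a nitrone to an alkene.

Both members start from the same nitrone. Its C1 carries an acetyl group and one hydrogen and is double-bonded to N2. N2 is positively charged and also carries a methyl group and O4, which is negatively charged. The partner on each left-hand side is an alkene with a double bond between C9 and C5, where C5 is the unsubstituted methylene end. Each right-hand side is one molecule with a five-membered ring made of C1, N2, O4, C5 and C9.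

The right-hand side has two bonds that the left-hand side lacks: C1-C9 and O4-C5. C1-N2 and C9-C5 are double on the left-hand side and single on the right-hand side, so the second bond of each is gone. The charges on N2 and O4 are gone as well.

The one group changed between the members stands on C9, an atom whose bonds change, on both sides of the reaction. On the left-hand side C9 is the substituted alkene carbon; on the right-hand side it is the ring carbon bonded to C1 and C5. The propyl member has a propyl group there, attached through a carbon. The acetamido member has an acetamido group there, attached through its nitrogen.

Only the level changes; the reaction energies stay electronic and in the gas phase; a difference of 1.0 kcal/mol or less is too close to call; above that, the lower reaction energy is the more negative or less positive one; the four numbers rest on the structures optimised at B3LYP-D3(BJ)/def2-SVP; both reaction energies are defined alike: the difference between the separate, relaxed molecules of the two sides, with the left-hand side subtracted.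

For the reaction energy at B3LYP/def2-SVP the calculation returns -17.6 kcal/mol for the propyl member and -15.7 kcal/mol for the acetamido member; the two differ by 1.9 kcal/mol, with the propyl member the lower.

Taken at B3LYP-D3(BJ)/def2-SVP, the reaction energy is -25.6 kcal/mol in the propyl member's case and -24.3 kcal/mol in the acetamido member's; the two differ by 1.3 kcal/mol, with the propyl member the lower.

Run the acetamido member's reaction forwards and the propyl member's backwards, on paper: the energy of that exchange is the acetamido member's reaction energy less the propyl member's.

On going from B3LYP/def2-SVP to B3LYP-D3(BJ)/def2-SVP the reaction energy of the propyl member shifts by -8.0 kcal/mol, the one of the acetamido member by -8.6 kcal/mol; the difference was +1.9 kcal/mol and becomes +1.3 kcal/mol: a change of 0.6 kcal/mol.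

From 654 reactions of this class 542 pairs were formed and counted: a pair's difference changes by a median of 0.6 kcal/mol, against 7.2 kcal/mol for a reaction energy alone, both as sizes; in eight pairs out of ten the change is 1.2 kcal/mol or less; a lower member can be named at B3LYP/def2-SVP in 382 pairs: at B3LYP-D3(BJ)/def2-SVP the same member is lower in 344, the other in 2, and the call is too close in 36; this pair is one of the pairs counted for the class.

In the case of one more pair from this class, take the difference as it stands at B3LYP/def2-SVP and use that value at B3LYP-D3(BJ)/def2-SVP: eight pairs out of ten stay within 1.2 kcal/mol; the ranking is kept in 344 of 382 ranked pairs; one reaction energy alone shifts by 7.2 kcal/mol in the median, at least double the 0.6 kcal/mol of a difference; whether either level is right in itself, these counts do not say.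

The rule, applied to this pair, misses by 0.6 kcal/mol, within the 1.2 kcal/mol allowed; at B3LYP/def2-SVP as at B3LYP-D3(BJ)/def2-SVP, the lower reaction energy belongs to the propyl member.

How often such an estimate holds was counted on some computed cases of the class; for further cases it may hold less often.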